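The starting structure is a cyclobutenone, a ketone with a four-membered carbon ring, drawn as `COC1=CC(=O)[C@@H]1OC(C)(C)C` and `COC1=CC(=O)[C@H]1OC(C)(C)C`. The two drawings differ only in the configuration at the ring carbon that bears the tert-butoxy group. They are mirror images, and either enantiomer can take either path described below. In the labelled form `CO[C:7]1=[CH:4][C:8](=O)[C@@H:5]1OC(C)(C)C`, C8 is the carbonyl carbon and C5 is its neighbour, which bears the tert-butoxy group and one hydrogen. C5 is also joined to C7, which bears the methoxy group. C7 shares the ring double bond with C4, the ring carbon with one hydrogen, and C4 closes the ring to C8.

Both paths open the ring through the same bond changes. C8-C5 breaks. C8-C4 rises to a double bond in the ketene unit, C7-C5 rises to a double bond in the new alkene, and C4-C7 drops to a single bond. The full labelled change for the E-alkene path is `CO[C:7]1=[CH:4][C:8](=O)[C@@H:5]1OC(C)(C)C>>CO/[C:7]([CH:4]=[C:8]=O)=[CH:5]/OC(C)(C)C`. The two paths part in the geometry of the alkene between C7 and C5: the E-alkene path ends at `CO/C(C=C=O)=C/OC(C)(C)C` and the Z-alkene path at `CO/C(C=C=O)=C\OC(C)(C)C`.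

From these structures the forecaster reasoned that the question would reduce to the sense in which the tert-butoxy group would turn during the opening. The forecaster judged that the group would turn inward toward C8 on the E-alkene path and outward on the Z-alkene path. The forecaster thought that the oxygen lone pairs would destabilise an inward turn, while an outward turn should let them avoid the forming pi system. The forecaster reasoned that an inward turn would also bring the tert-butyl group toward the carbonyl oxygen and the ketene unit. The forecaster expected that the Z-alkene path would have the clearly lower barrier.

Barriers are counted from the reactant at its lowest located minimum; unless something else is named they are given in electronic energy, in the gas phase, at ωB97M-V/def2-TZVP//B3LYP-D3(BJ)/def2-SVP. The blind forecast that the Z-alkene path would have the lower barrier holds: the barrier in electronic energy above the reactant at its lowest located minimum at ωB97M-V/def2-TZVP//B3LYP-D3(BJ)/def2-SVP in the gas phase on the Z-alkene path, 23.8 kcal/mol, is lower than that on the E-alkene path, 34.0 kcal/mol. On the size of the separation, the blind forecast of 6.0 kcal/mol for the gap by which the Z-alkene path would lie below the other, both barriers taken in electronic energy above the reactant at its lowest located minimum at ωB97M-V/def2-TZVP//B3LYP-D3(BJ)/def2-SVP in the gas phase, came out 4.2 kcal/mol too small.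

Set side by side, the barrier in electronic energy above the reactant at its lowest located minimum at ωB97M-V/def2-TZVP//B3LYP-D3(BJ)/def2-SVP in the gas phase of the E-alkene path lies 10.2 kcal/mol above that of the Z-alkene path. In the calculation, the Z-alkene path is favoured over the E-alkene path, of the paths computed. A second set of energies comes from the geometries' own level, where the barrier in electronic energy above the reactant at its lowest located minimum at B3LYP-D3(BJ)/def2-SVP in the gas phase on the E-alkene path, 31.4 kcal/mol, is higher than that on the Z-alkene path, 20.9 kcal/mol.

Turning from the barriers to the two sides of the reaction, the reaction energy in electronic energy between the separate, relaxed molecules of the two sides at ωB97M-V/def2-TZVP//B3LYP-D3(BJ)/def2-SVP in the gas phase on the E-alkene path, 2.1 kcal/mol, is lower than that on the Z-alkene path, 5.7 kcal/mol. Bond orders are Wiberg bond orders in the IAO basis and charges are IAO charges, at B3LYP-D3(BJ)/def2-SVP. As for the place of the saddle points along the opening, the transition state is late in both paths.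

The next comparison concerns the two atoms of C8-C5. At C5, the charge on C5 at the Z-alkene transition state, -0.08 e, and that at the E-alkene transition state, -0.07 e, are about the same. At the carbonyl carbon, the charge on C8 at the E-alkene transition state, 0.42 e, is more positive than that at the Z-alkene transition state, 0.37 e. Does the charge on C8 at the transition state go along with the barrier here?

In this pair the lower barrier in electronic energy above the reactant at its lowest located minimum at ωB97M-V/def2-TZVP//B3LYP-D3(BJ)/def2-SVP in the gas phase goes with the less positive charge on C8 at the transition state.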